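The question: for the step `CC1(O)C[C:1](C)(N)[C:9]1(O)[OH:5]>>CC(O)(C[CH:1](C)N)[C:9](O)=[O:5]`, what does the barrier come to in two kinds of calculation on one set of geometries, where does it stand among steps of its class, and what is to be allowed for on a further step of that class?

C1-H5 has to form, O5-H5 and C1-C9 have to break, and C9-O5 rises to a double bond. Steps of two public data sets, computed anew, with the same pattern of forming, breaking and order-changing bonds between the same elements make up its class.

The reactant is a neutral cyclobutane. Its ring of four carbon atoms runs from C1 to C9, on to a carbon that bears a methyl group and a hydroxyl group, on to a methylene carbon, and back to C1. C1 bears a methyl group and an amino group and holds no hydrogen. C9 bears two hydroxyl groups and is the carbon of a geminal diol; O5 and H5 are the oxygen and the hydrogen of one of these two groups. The reacting atoms therefore sit on two adjacent ring carbons: C1 receives H5, and C9 keeps O5. H5 passes from O5 to C1, and in the same step C1-C9 breaks. At the saddle point the reacting atoms C1, C9, O5 and H5 form a ring of four atoms. The second hydroxyl group on C9, the amino and methyl groups on C1, and the methylene carbon all keep their bonds as drawn.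

The product is an open chain and an isomer of the reactant. C9 is now a carboxylic acid carbon with O5 as its carbonyl oxygen, and C1 bears the former H5 beside its methyl and amino groups.

Electronic energies in the gas phase, barriers from the minimum at the reactant end of the path; both levels on geometries from B3LYP-D3(BJ)/def2-SVP. The barrier of this step: 59.5 kcal/mol at B3LYP/def2-SVP; 59.5 kcal/mol at B3LYP-D3(BJ)/def2-SVP; the move, 0.0 kcal/mol. Among the 194 steps of its class computed alike the median move is 0.0 kcal/mol; between -0.4 kcal/mol and +0.4 kcal/mol lie eight of ten: this step lies inside that span. The class's median move, 0.0 kcal/mol, is small: what counts on a next step of this class computed alike is the allowance: the barrier at B3LYP/def2-SVP with the median added came within 0.4 kcal/mol of the barrier at B3LYP-D3(BJ)/def2-SVP in eight of ten or more of these steps. For this step too the sum came within the allowance: 59.5 kcal/mol, 0.0 kcal/mol from its barrier at B3LYP-D3(BJ)/def2-SVP; with nothing added the two barriers lie 0.0 kcal/mol apart; this step is one of the 194 steps counted.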